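How close can someone get to this transition state from the structures alone?

Let us begin with what the forecaster could see, and what not. The forecaster saw the structures, the bonds that change, the level, the medium and the question asked; it saw no number of the calculation. Here is the step as drawn: `COC(=O)[C:8]1=[CH:2][C@@H:6]2[C:10](=O)[O:1][C@H:4]1[C:5](Br)=[CH:3]2>>COC(=O)[c:8]1[cH:2][cH:6][cH:3][c:5](Br)[cH:4]1.O=[C:10]=[O:1]`.

As drawn, from left to right, this step is a retro-Diels-Alder loss of carbon dioxide from the bicyclic adduct of a 2-pyrone and an alkyne.

Read the reactant slowly. A six-membered carbon ring is spanned by a lactone bridge. C10 carries the carbonyl oxygen and is bonded to O1 and C6. O1 is bonded to C4. C4 stands between C8, which carries the ester group, and C5, which carries bromine. Two bonds break, C6-C10 and C4-O1, and the bridge leaves as carbon dioxide. The ring that remains is a benzene ring carrying the ester group and the bromine.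

Now the reasoning. The forecaster reasoned that an aromatic ring and a very stable small molecule should make the step strongly exothermic. It concluded that the transition state should therefore come early. Both breaking bonds should then be stretched beyond normal single-bond lengths and remain short of severed. The forecaster reasoned that the ester group should help the barrier by stabilising the diene character developing in the ring. The forecaster guessed a figure for the barrier and a length for each breaking bond.

With that in mind, we can turn to the calculation and take the geometry to begin with. For the carbon-carbon bond of the bridge, the optimised structures have C6-C10 measuring 1.56 Å at the reactant end of the path, and C6-C10 measuring 1.79 Å at the transition state.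

The forecast of 2.22 Å for C6-C10 is 0.43 Å longer than the calculated value.

The carbon-oxygen bond of the bridge comes next, with C4-O1 measuring 1.46 Å at the reactant end of the path, and C4-O1 measuring 1.89 Å at the transition state.

The forecast of 2.08 Å for C4-O1 is 0.19 Å longer than the calculated value.

Now we can ask how high the pass is. One convention belongs here: energies are given in free energy (harmonic, 1 atm) at ωB97M-V/def2-TZVP//B3LYP-D3(BJ)/def2-SVP in the gas phase, unless something else is named, and a barrier is counted from the minimum at the reactant end of the path. For this step the calculation arrives at a barrier in free energy (harmonic, 1 atm) above the minimum at the reactant end of the path at ωB97M-V/def2-TZVP//B3LYP-D3(BJ)/def2-SVP in the gas phase that comes to 17.6 kcal/mol.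

The blind forecast of 24.0 kcal/mol for the barrier in free energy (harmonic, 1 atm) above the minimum at the reactant end of the path at ωB97M-V/def2-TZVP//B3LYP-D3(BJ)/def2-SVP in the gas phase lies 6.4 kcal/mol over the calculated value.

Seen from end to end, the step carries a reaction energy in free energy (harmonic, 1 atm) between the minima at the two ends of the path at ωB97M-V/def2-TZVP//B3LYP-D3(BJ)/def2-SVP in the gas phase that comes to -54.7 kcal/mol.

That leaves the look of the crossing itself, and a definition comes in for it: bond orders are Wiberg bond orders in the IAO basis and charges are IAO charges, at B3LYP-D3(BJ)/def2-SVP. Let us walk around the ring. The bonds at C6 show a C6-C2 bond order of 1.14 at the transition state and a C6-C3 bond order of 1.10. The ring bonds at C4 show a C8-C4 bond order of 1.14 and a C4-C5 bond order of 1.15. The two ring bonds drawn double in the reactant show a C2-C8 bond order of 1.61 and a C3-C5 bond order of 1.68. In the departing bridge, the calculation has an O1-C10 bond order of 1.41.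

Charges on the bridge atoms come in pairs, one for each point. The oxygen appears as O1 with a charge of -0.33 e at the reactant end of the path, and O1 with a charge of -0.38 e at the transition state. Its carbon neighbour appears as C10 with a charge of 0.52 e at the reactant end of the path, and C10 with a charge of 0.53 e at the transition state.

Finally, we come to the two bonds that break. The calculation assigns them a C6-C10 bond order of 0.60 and a C4-O1 bond order of 0.47. Put as progress, C6-C10 has made 33% of its change in bond order, and C4-O1 has made 48% of its change in bond order. The two breaking bonds have made 40% of their change in bond order on average, and the calculation adds a synchronicity of 0.81 at the transition state.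

The path runs in one stage.

The blind forecast that the transition state would be early does not hold: this is a central transition state.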